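`[Pd+:1]<-1(<-[P:2](c2ccccc2)(CCC[P:3]1(c1ccccc1)c1ccccc1)c1ccccc1)[CH2:6][CH2:4]c1ccc(-c2noc(-c3ccccc3)c2C(OC)=O)o1`

Start with the organic partner: a chain of C6 and C4, bound to Pd1 through C6, with a furan ring on C4. On the far side of that furan sits an isoxazole ring that bears a phenyl group and a methyl ester. Here is the step: `[Pd+:1]<-1(<-[P:2](c2ccccc2)(CCC[P:3]1(c1ccccc1)c1ccccc1)c1ccccc1)[CH2:6][CH2:4]c1ccc(-c2noc(-c3ccccc3)c2C(OC)=O)o1>>[PdH+:1]<-1<-2(<-[CH:4](c3oc(cc3)-c3noc(c3C(=O)OC)-c3ccccc3)=[CH2:6]2)<-[P:3](c2ccccc2)(c2ccccc2)CCC[P:2]1(c1ccccc1)c1ccccc1` The step is the loss of a beta hydrogen from a cationic palladium alkyl to the metal. What else sits on the metal? At the start Pd1 carries bis(diphenylphosphino)propane. At the start H4 and C4 are held by Pd1 in an agostic contact that is not drawn. The complex bears one positive charge in all, and no counterion was included. A neural network potential named OrbMol v2 gave both energies and geometries. Now read the change at the metal. By the drawing, Pd1-H4 forms, and C4-H4 breaks; C4 joins Pd1 as part of the bound alkene. At the start C6 stands across Pd1 from P3, at the end the former H4 from P2; forms with the ligands rearranged were left out. In the end form the furan still hangs on C4, and you find the isoxazole ring, its phenyl group and its ester untouched. This is one step of the cycle, from a complex taken as formed.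

A forecaster was given the kind of step, the drawing and a short note on the start, and no number. The forecaster reasoned that C4-H4 already leaned into the open site opposite P2, so much of the approach to the metal was paid for in advance, and that the cationic palladium, hungry for electrons, held this bond strongly and stretched it. Only a short shift of H4 onto the metal remained, with C4 sliding in to complete the side-on alkene, and that pointed to a small barrier. The phenyl rings of the wide chelate crowded the metal, the forecaster judged, yet they favoured a compact geometry and added little strain. The furan on C4 promised to stabilise developing positive charge there and to conjugate with the new double bond, lowering both the saddle and the product, while the distant isoxazole ester mattered little. Hydride opposite P2 and alkene opposite P3 were taken to set strong donors against phosphorus (mistakenly for the alkene, which is a fairly weak donor), and trading the held alkyl for a hydride alkene still had to cost a little, so the forecaster placed the product uphill. An uphill step called for a late saddle point, with Pd1-H4 almost formed and C4-H4 largely broken.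

Now turn to the calculated path. How far has H4 travelled from C4? C4-H4 is 1.19 Å at the start and 1.68 Å at the transition state. The forecast of 1.50 Å for C4-H4 at the saddle came out 0.18 Å too short. And how far has it come onto the metal? Pd1-H4 passes from 1.59 Å at the transition state to 1.56 Å at the end. On Pd1-H4 at the transition state the forecaster named 1.60 Å, which is 0.01 Å too long. Follow the carbons next. Pd1-C4 is 2.33 Å at the start and 2.26 Å at the saddle point. Pd1-C6 passes from 2.03 Å at the start to 2.14 Å at the saddle and to 2.28 Å at the end. C6-C4 passes from 1.50 Å through 1.41 Å in the transition structure to 1.37 Å. The phosphorus atoms take part as well. Pd1-P2 runs from 2.25 Å through 2.33 Å at the transition state to 2.37 Å, and Pd1-P3 measures 2.29 Å in the transition structure, against 2.34 Å at the start and 2.25 Å at the end. Leave the atoms for the energies. OrbMol v2 aims to copy ωB97M-V/def2-TZVPD; a small network trained at that level on similar steps corrected the electronic energies. What does the step cost? Counting starts at the starting minimum, in gas-phase electronic energy. The step takes a climb of 4.9 kcal/mol to the saddle point. The barrier is that of a single initial conformer. On the barrier the forecaster named 6.0 kcal/mol, which is 1.1 kcal/mol too high. Counted from the start, the final form is 2.0 kcal/mol higher. On end minus start the forecaster said 4.0 kcal/mol, which is 2.0 kcal/mol too high. How far can you lean on these energies? In one direction, forward or back, the barrier is near the error of the method. Electronic energies contain no zero-point energy, and a hydrogen moves in this step.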